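Question: what is meant by the barrier of the cycloaddition `Cl[C:6]([CH:4]=[CH2:8])=[CH2:7].CC(=O)/[CH:9]=[CH:2]/Cl>>CC(=O)[C@H:9]1[CH2:7][C:6](Cl)=[CH:4][CH2:8][C@@H:2]1Cl`, and how does its value depend on the way it is quoted?

Start from the structures as drawn. The diene `[CH2:8]=[CH:4][C:6](=[CH2:7])Cl` carries a chlorine on C6, an inner carbon, while its ends C7 and C8 are plain methylene groups. The partner `CC(=O)/[CH:9]=[CH:2]/Cl` has an acetyl group on C9 and a chlorine on C2, placed trans across the double bond. C8-C2 forms and C7-C9 forms, so a ring closes. C8-C4, C6-C7 and C2-C9 each drop to a single bond, and C4-C6 rises to a double bond. At the saddle point the reacting atoms form a ring of six atoms, in the endo shape, with the acetyl carbonyl group s-cis to the reacting C2-C9 double bond.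

The forecaster reasoned that the acetyl group next to C9 should help the electron flow from the diene. It thought that the two chlorines would neither help nor hinder. The forecaster assumed that the diene could reach its reactive form cheaply. The forecaster argued that trading two pi bonds for two sigma bonds should release a good deal of energy, and that the chlorines would add nothing of note to it.

Before any energy, the convention: what follows is electronic energy at ωB97M-V/def2-TZVP on geometries from B3LYP-D3(BJ)/def2-SVP in the gas phase wherever nothing else is named, with each barrier counted from the separated molecules. For this saddle point the calculation gives a barrier of 17.3 kcal/mol in electronic energy above the separated molecules at ωB97M-V/def2-TZVP//B3LYP-D3(BJ)/def2-SVP in the gas phase. On the height of the climb, the blind forecast of 18.5 kcal/mol for the barrier in electronic energy above the separated molecules at ωB97M-V/def2-TZVP//B3LYP-D3(BJ)/def2-SVP in the gas phase was 1.2 kcal/mol too high, which counts as a hit. The blind forecast of -36.0 kcal/mol for the reaction energy in electronic energy between the separate, relaxed molecules of the two sides at ωB97M-V/def2-TZVP//B3LYP-D3(BJ)/def2-SVP in the gas phase was 13.1 kcal/mol too high.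

Now the kind of energy, one step at a time. With the vibrations included at their lowest level, going from electronic energy to electronic energy with zero-point energy at B3LYP-D3(BJ)/def2-SVP in the gas phase raises the barrier, counted from the separated molecules, by 1.7 kcal/mol. As for thermal terms, going from electronic energy to enthalpy at B3LYP-D3(BJ)/def2-SVP in the gas phase moves the barrier, counted from the separated molecules, by 0.9 kcal/mol, which counts as about the same. The next quantity is a barrier of 32.7 kcal/mol in free energy (harmonic, 1 atm) above the separated molecules at ωB97M-V/def2-TZVP//B3LYP-D3(BJ)/def2-SVP in the gas phase. With the low modes treated otherwise, the same saddle point has a barrier of 33.2 kcal/mol in free energy (low modes after Grimme, 1 atm) above the separated molecules at ωB97M-V/def2-TZVP//B3LYP-D3(BJ)/def2-SVP in the gas phase. The standard state of a free energy in a liquid medium is a fixed concentration of one mole per litre for every species, in place of a fixed gas pressure. Quoted in that state, the step has a barrier of 31.3 kcal/mol in free energy (low modes after Grimme, 1 M) above the separated molecules at ωB97M-V/def2-TZVP//B3LYP-D3(BJ)/def2-SVP in the gas phase.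

Last, the level of theory on unchanged geometries: with the saddle point and the minima on both sides kept as optimised at B3LYP-D3(BJ)/def2-SVP, the barrier in electronic energy above the separated molecules in the gas phase comes to 10.4 kcal/mol at B3LYP-D3(BJ)/def2-SVP, 13.8 kcal/mol at M06-2X/6-311+G(d,p), 12.3 kcal/mol at PBE0-D3(BJ)/def2-TZVP, 16.9 kcal/mol at ωB97X-D/6-311+G(d,p) and 17.3 kcal/mol at ωB97M-V/def2-TZVP. For one of these, set against B3LYP-D3(BJ)/def2-SVP, ωB97X-D/6-311+G(d,p)//B3LYP-D3(BJ)/def2-SVP raises the barrier, counted from the separated molecules, by 6.6 kcal/mol, both in electronic energy in the gas phase.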